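In `C[c:5]1nc[cH:7][n:3][n:9]1.c1cc(C[C:2]#[CH:4])co1>>C[c:5]1nc[cH:7][c:2](Cc2ccoc2)[cH:4]1.[N:3]#[N:9]` the bonds you have to make are C5-C4 and C7-C2, and the bonds you have to break are C5-N9 and N3-C7. As drawn, from left to right, this step is a Diels-Alder reaction of a triazine or pyridazine with an alkyne in which dinitrogen leaves in the same kinetic step. From the saddle point the path followed at this level leads down to the aromatic ring and dinitrogen; at the bicyclic adduct's geometry, far below the saddle point, it crosses a nearly flat shelf, falling only a little, without stopping at a minimum: on this path cycloaddition and loss of dinitrogen are one step. What are you looking at on the left? The first molecule is a triazine, a six-membered ring of three nitrogen atoms and three carbon atoms. N3 and N9 stand next to each other in that ring. C5 stands between N9 and the third ring nitrogen, and it carries a methyl group. C7 stands next to N3 and carries a hydrogen. And the second molecule? It is a terminal alkyne with a triple bond between C2 and C4. C4 carries a hydrogen, and C2 carries a methylene group that links the alkyne to a furan ring, at a ring carbon two bonds from the oxygen. What is new on the right? You now have a six-membered pyridine ring in which C4 and C2 stand between C5 and C7. Its one nitrogen is the third ring nitrogen of the triazine, the atom next to C5. C4 bears its hydrogen and C2 its methylene group. N3 and N9 have left the ring, bonded to each other as dinitrogen. In the steps of this class two molecules meet at the saddle point; either barrier is a height above the separated molecules; energies, harmonic frequencies and geometries are from B3LYP-D3(BJ)/def2-SVP, gas phase. Vibrations keep half a quantum each even at absolute zero: the zero-point energy; its change on the way to the saddle point goes into the barrier. A barrier of 19.0 kcal/mol with zero-point energy stands beside this step's electronic barrier of 17.8 kcal/mol: the correction is +1.2 kcal/mol. Counted over 296 of the class's steps, the correction has a median of +0.8 kcal/mol; the middle four fifths reach from +0.5 kcal/mol to +1.1 kcal/mol; the step told here lies over that range. On a further step of the class add 0.8 kcal/mol to the electronic barrier and keep a margin of 0.3 kcal/mol: that held in at least four of five counted steps. Here: 17.8 kcal/mol plus 0.8 kcal/mol makes 18.6 kcal/mol, against 19.0 kcal/mol computed: 0.4 kcal/mol apart, outside the margin.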